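In `C1[CH:5]=[CH:1][CH:9]=[CH:4]1.[CH2:2]=[S:7]>>C1[C@H:5]2[CH:1]=[CH:9][C@@H:4]1[S:7][CH2:2]2` the bonds to be made are C5-C2 and C4-S7. As drawn, from left to right, this step is a hetero-Diels-Alder reaction of a diene with a thiocarbonyl compound. Two molecules stand on the left side. The ring `[CH:1]1=[CH:5]C[CH:4]=[CH:9]1` is cyclopentadiene, a five-membered carbon ring with double bonds at C5-C1 and C9-C4. Its partner `[CH2:2]=[S:7]` is thioformaldehyde, with carbon C2 double-bonded to sulfur S7. One molecule stands on the right side, the bicycle `[CH:1]1=[CH:9][C@H:4]2C[C@@H:5]1[CH2:2][S:7]2`: a six-membered ring containing sulfur, bridged by the methylene carbon of the cyclopentadiene. The new bond C5-C2 joins one end of the diene to the carbon of the partner, and the new bond C4-S7 joins the other end to its sulfur. No bond breaks outright. C5-C1 drops to a single bond, C9-C4 drops to a single bond, C1-C9 rises to a double bond, and C2-S7 drops to a single bond. C2 carries two hydrogens, C5 and C4 carry one each, and S7 carries none. The product is drawn with a defined configuration at C5 and C4. The geometries, the harmonic frequencies and the energies all come from one level, B3LYP-D3(BJ)/def2-SVP in the gas phase; both reaction energies are taken between the separate, relaxed molecules of the two sides, the reactant side's energy being taken off the product side's; in this class two molecules become one. In electronic energy the reaction energy is -34.7 kcal/mol, with zero-point energy -29.2 kcal/mol: this step's correction comes to +5.5 kcal/mol. Zero-point energy is what vibrations hold even at absolute zero, and the correction is its change from the reactant side to the product side; one molecule made from two has more vibrations than the two had together. Class aside, over 30,156 computed steps in which two molecules become one, none larger than 28 non-hydrogen atoms, the corrections have their median at +4.5 kcal/mol; +3.4 kcal/mol to +5.6 kcal/mol holds four in five; without a class to go by, the rule by the count of molecules gives the estimate: the electronic reaction energy plus 4.5 kcal/mol, with a margin of 1.1 kcal/mol. That margin comes from the classes counted, most of them cycloadditions, and holds less often outside them. Taken by itself, this class has 160 counted steps with a median correction of +3.9 kcal/mol, and +3.1 kcal/mol to +4.7 kcal/mol holds four in five; the step told here stands over that range. On a further step of the class the estimate of the reaction energy with zero-point energy is its electronic reaction energy plus 3.9 kcal/mol, with a margin of 0.8 kcal/mol, and at least four in five of the counted corrections lie that near the median; what the margin covers is the correction's spread, not the error of a reaction energy. For this step the count of molecules alone leads to -30.2 kcal/mol, the calculation to -29.2 kcal/mol: a gap of 1.0 kcal/mol, inside the count's margin of 1.1 kcal/mol. With the class known, -34.7 kcal/mol plus 3.9 kcal/mol comes to -30.8 kcal/mol, which leaves 1.6 kcal/mol to the computed -29.2 kcal/mol, outside the class's margin of 0.8 kcal/mol; here the rule by the count of molecules comes nearer.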